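Look first at the groups around the labelled atoms in `c1nc(nc(c1Cl)Nc1ccc[c:6]c1N(C(=O)/C=C/C)C[CH:2]=[CH2:7])Nc1ccc(nc1OC)N1CCCC1>>c1[c:6]2[CH2:7][CH:2]CN(C(=O)/C=C/C)c2c(Nc2c(cnc(n2)Nc2c(nc(cc2)N2CCCC2)OC)Cl)cc1`. In the reactant, C6 is the aryl ring carbon that carries the radical. The ring carbon next to it holds the amide nitrogen, and that nitrogen carries a crotonyl group and the allyl group. C2 is the inner alkene carbon of the allyl group, and C7 is its terminal methylene carbon. On the far side of the amide nitrogen's ring carbon sits a nitrogen link to the chloropyrimidine. As drawn, the crotonyl group and the chloropyrimidine come through the step unchanged.

The step is an attack of an aryl radical on an allyl group that makes a six-membered ring. C7-C6 forms, and no bond breaks as drawn. C7-C2 becomes single, and the radical now sits on C2 in the new ring.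

For a chemist reading this drawing, three questions are open. How far apart are C7 and C6 at the transition state? How much has the alkene stretched there? What is the barrier?

The alkene in the allyl group shows a C7-C2 length of 1.32 Å at the start of the path. The saddle point has C7-C6 of length 2.33 Å at the saddle, alongside C7-C2 measuring 1.35 Å at the transition state. The closed ring has a C7-C6 separation of 1.51 Å in the path's last minimum, alongside C7-C2 measuring 1.49 Å at the path's product end.

Now the energy. For the figures here, gas-phase electronic energy is meant, counted from the minimum at the start of the path. A neural network potential named OrbMol v2 yielded energies and structures. The ring closure faces a 4.4 kcal/mol barrier. The step finishes with a reaction energy of -39.3 kcal/mol, between the two end minima. The path started from one starting conformer. The potential mimics ωB97M-V with def2-TZVPD.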